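Five reacting atoms form the ring in which the bonds change at the saddle point, and before anything is claimed about that ring, its atoms have to be identified from the reaction as drawn: `C[CH:2]=[N+:1]=[N-:6].CN(C)C(=O)[CH:3]=[C:7](C)C>>CN(C)C(=O)[C@H:3]1[N:6]=[N:1][C@@H:2](C)[C:7]1(C)C`. As drawn, from left to right, this step is a 1,3-dipolar cycloaddition of a diazo compound to an alkene. What can be read off with certainty? C2 carries one methyl group and is bonded to N1, and N1 is bonded to N6. On the other molecule, C3 carries the dimethylamide group, C7 carries two methyl groups, and C7-C3 is the double bond. Comparing the two sides, C2-C7 forms and N6-C3 forms, so two bonds form, and the ring at the saddle point runs through C2, N1, N6, C3 and C7. C2-N1 drops to a single bond, and C7-C3 drops to a single bond. At the saddle point the carbonyl group on C3 stands s-cis, with its oxygen on the same side of its bond to C3 as the double bond C7-C3.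

A sceptic now has to ask where these structures come from. The saddle point and the minima on both sides were optimised at B3LYP-D3(BJ)/def2-SVP; the other three levels are single points on those geometries. What height does a barrier have, then, and how much of that height belongs to the level named with it? What happens to the number when the level changes and the structures stay? Before any figure, energies are given in electronic energy at B3LYP-D3(BJ)/def2-SVP in the gas phase and a barrier is counted from the separated molecules, unless something else is named.

What does each change of level do to the barrier? Take the levels one at a time, and the shift before the height. From B3LYP-D3(BJ)/def2-SVP to M06-2X/def2-TZVP//B3LYP-D3(BJ)/def2-SVP the barrier, counted from the separated molecules, rises by 5.4 kcal/mol; both barriers are in electronic energy in the gas phase. Next in line is the level that shares its basis set with the one just named: from B3LYP-D3(BJ)/def2-SVP to PBE0-D3(BJ)/def2-TZVP//B3LYP-D3(BJ)/def2-SVP the barrier, counted from the separated molecules, rises by 2.4 kcal/mol; both barriers are in electronic energy in the gas phase. The remaining level has a basis set of its own: from B3LYP-D3(BJ)/def2-SVP to ωB97X-D/6-311+G(d,p)//B3LYP-D3(BJ)/def2-SVP the barrier, counted from the separated molecules, rises by 3.9 kcal/mol; both barriers are in electronic energy in the gas phase.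

Shifts alone leave open where each barrier stands. What heights do they belong to? The barrier in electronic energy above the separated molecules in the gas phase, always with the saddle point and the minima on both sides as optimised at B3LYP-D3(BJ)/def2-SVP, comes to 8.0 kcal/mol at B3LYP-D3(BJ)/def2-SVP, 13.4 kcal/mol at M06-2X/def2-TZVP, 10.4 kcal/mol at PBE0-D3(BJ)/def2-TZVP and 11.9 kcal/mol at ωB97X-D/6-311+G(d,p).

That leaves the other end of the path: what separates the two sides of the drawn equation, with `C[C@@H]1N=N[C@H](C(=O)N(C)C)C1(C)C` on the right? The opening figure is a reaction energy of -30.7 kcal/mol at B3LYP-D3(BJ)/def2-SVP in the gas phase, in electronic energy, between the separate, relaxed molecules of the two sides. Then come a reaction energy of -32.7 kcal/mol at M06-2X/def2-TZVP//B3LYP-D3(BJ)/def2-SVP in the gas phase, in electronic energy, between the separate, relaxed molecules of the two sides and a reaction energy of -34.5 kcal/mol at PBE0-D3(BJ)/def2-TZVP//B3LYP-D3(BJ)/def2-SVP in the gas phase, in electronic energy, between the separate, relaxed molecules of the two sides. The remaining figure is a reaction energy of -36.5 kcal/mol at ωB97X-D/6-311+G(d,p)//B3LYP-D3(BJ)/def2-SVP in the gas phase, in electronic energy, between the separate, relaxed molecules of the two sides.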